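`COC(=O)C[N:5]=[C:9]=[N:3]C.C[C:8](=[O:4])[OH:10]`

Student: Which bonds change when this carbodiimide meets this carboxylic acid?

Tutor: Start with the groups at the reacting atoms. N3 carries a methyl group, N5 carries a methylene group that bears the methyl ester group, and C9 stands between the two nitrogens with a double bond to each, in this reaction: `COC(=O)C[N:5]=[C:9]=[N:3]C.C[C:8](=[O:4])[OH:10]>>COC(=O)C[NH:5]/[C:9](=[N:3]/C)[O:4][C:8](C)=[O:10]`. The step drawn here, read from left to right, is an addition of a carboxylic acid to a carbodiimide over a ring of six, giving the O-acylisourea. In the acid, C8 bears a methyl group, the carbonyl oxygen O4 and the hydroxyl oxygen O10, and H10 sits on O10. H10 passes from O10 to N5: O10-H10 breaks and N5-H10 forms. O4 attaches to the central carbon of the carbodiimide, where C9-O4 forms. On that side, N5-C9 drops to a single bond, and N5 ends up with the former H10, the methylene group and C9 as its three neighbours. On the acid side, O4-C8 drops to a single bond and C8-O10 rises to a double bond, which makes O10 the carbonyl oxygen of the product. In the product, C9 carries N3, N5 and O4.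

No structure was relaxed in a solvent model: each such model acts on the gas-phase geometries as they are; the level is B3LYP-D3(BJ)/def2-SVP throughout, and the kind of energy is electronic; a barrier is counted from the separated molecules. This step's barrier stands at 2.1 kcal/mol in the gas phase and at 3.9 kcal/mol in a conductor-like polarizable continuum model of toluene, a shift of +1.8 kcal/mol with the change of medium. In the class as counted, 31 steps, the shift of the barrier has +2.3 kcal/mol as its median and +1.7 kcal/mol to +2.6 kcal/mol as the span of eight in ten; this step, itself counted, lies within that span. With a further step of the class in view, to get the barrier in the conductor-like model of toluene, add 2.3 kcal/mol to the one in the gas phase; the margin on that is 0.6 kcal/mol (so far does the span reach from its median); the margin takes up the spread of the shift: how near a continuum model comes to a real solvent is another matter. Taking this step as the case, 2.1 kcal/mol plus 2.3 kcal/mol is 4.4 kcal/mol; the calculation in the conductor-like model of toluene gives 3.9 kcal/mol; the gap, 0.5 kcal/mol, lies inside the margin; had nothing been added, 1.8 kcal/mol would lie between the two. B3LYP-D3(BJ)/def2-SVP puts this step's gas-phase barrier too low: on the same geometries ωB97M-V/def2-TZVP gives 8.3 kcal/mol.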